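The forecaster's first thought on seeing `C(=O)(c1c(c2c(n(C3CC3)c1)cc(c(F)c2)N1CC(C1)([N:8](C)C)C)=O)O.[CH3:1][Br:9]>>OC(=O)c1cn(C2CC2)c2cc(N3CC(C)([N+:8](C)(C)[CH3:1])C3)c(cc2c1=O)F.[Br-:9]` was that two neutral molecules would become a separated cation and anion. The drawing shows a displacement of halide from an alkyl halide by a tertiary amine. In the drawing, C1 is the methyl carbon of the bromomethane, and N8 is the amine nitrogen, bearing two methyl groups and a carbon of the four-membered ring. N8-C1 forms and C1-Br9 breaks. Two things have to be known: how high the barrier is, and how long these two bonds are at the saddle point.

The forecaster reasoned that such a separation of charges should be strongly disfavoured. It reasoned that the three alkyl groups on N8 should make a good donor and lower the barrier. It argued that the substituted ring carbon should make the approach to N8 harder and raise the barrier somewhat. It thought that the large quinolone core could help to stabilise the developing charges. The forecaster concluded that the donor and the framework would offset part of the penalty. For the geometry, the forecaster pictured a late transition state with C1-Br9 stretched far beyond its normal length. It expected N8-C1 to be fairly short, and it thought the surroundings of N8 would keep that bond somewhat long.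

What do the numbers rest on? The neural network potential OrbMol v2 supplied both energies and geometries. For the energies, the zero is the separated molecules, with gas-phase electronic energy, unless noted.

How high does the barrier lie, then? The calculation yields a 24.3 kcal/mol barrier. The blind guess of 15.0 kcal/mol for the barrier lay 9.3 kcal/mol too low. The barrier belongs to one starting conformer.

What does the geometry at the methyl carbon look like? The optimised saddle point shows an angle N8-C1-Br9 of 178° in the transition structure. One definition is needed before the bonds are weighed: bond orders (Wiberg) and charges were taken from GFN2-xTB. The same structure carries a bond order of 0.40 for N8-C1 in the transition state and a bond order of 0.54 for C1-Br9. And what of the two molecules? The substrate has given up charge at the transition state, and the bromomethane has taken up charge at the saddle point.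

Now the lengths, which can be tested one bond at a time. The breaking bond shows C1-Br9 measuring 1.94 Å in the path's first minimum and C1-Br9 at 2.50 Å at the saddle. The guess of 2.47 Å for C1-Br9 came out 0.03 Å too short. The forming bond shows N8-C1 of length 1.50 Å at the product end and N8-C1 at 1.95 Å at the transition state. The forecast of 2.07 Å for N8-C1 came out 0.12 Å too long. The potential was built to copy ωB97M-V/def2-TZVPD.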